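The ring in which the bonds change holds five atoms at the saddle point, and the drawn reaction names them: `COC(=O)[CH:1]=[N+:8]=[N-:7].C[N:4]=[CH2:9]>>COC(=O)[C@@H:1]1[N:8]=[N:7][N:4](C)[CH2:9]1`. In `COC(=O)[CH:1]=[N+:8]=[N-:7]` the ester group stands on C1, C1 is joined to N8, and N8 is joined to the terminal N7; N8 carries the formal positive charge and N7 the formal negative one. In `[CH2:9]=[N:4]C` the nitrogen N4 bears a methyl group and is double-bonded to the methylene end C9. Reading across the arrow, C1-C9 forms and N7-N4 forms, one new bond at each end of the chain of C1, N8 and N7. C1-N8 drops to a single bond, and C9-N4 drops to a single bond. The product is a five-membered ring with the ester group on C1, the methyl group on N4 and a double bond between N8 and N7. The step drawn here, read from left to right, is a 1,3-dipolar cycloaddition of a diazo compound to an imine.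

The saddle point and the minima on both sides were optimised at B3LYP-D3(BJ)/def2-SVP in the gas phase, and every other level used for this step is a single point on those structures. How high is the barrier to closing this ring, how far does the number differ from level to level, and what reaction energy does each level give? What follows is electronic energy at B3LYP-D3(BJ)/def2-SVP in the gas phase wherever nothing else is named, with each barrier counted from the separated molecules. Closing the ring costs an 18.2 kcal/mol barrier in electronic energy above the separated molecules at B3LYP-D3(BJ)/def2-SVP in the gas phase. Four single points on the same structures come next. The first of them yields a 24.7 kcal/mol barrier in electronic energy above the separated molecules at B3LYP/def2-SVP//B3LYP-D3(BJ)/def2-SVP in the gas phase. The second yields a 21.0 kcal/mol barrier in electronic energy above the separated molecules at B3LYP-D3(BJ)/def2-TZVP//B3LYP-D3(BJ)/def2-SVP in the gas phase. The third brings a 20.8 kcal/mol barrier in electronic energy above the separated molecules at ωB97X-D/def2-SVP//B3LYP-D3(BJ)/def2-SVP in the gas phase. The fourth brings a 23.6 kcal/mol barrier in electronic energy above the separated molecules at ωB97X-D/def2-TZVP//B3LYP-D3(BJ)/def2-SVP in the gas phase.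

The two sides of the arrow can be set against each other in the same way. How does the product ring stand against the two starting molecules? The optimisation level has a reaction energy of -23.2 kcal/mol in electronic energy between the separate, relaxed molecules of the two sides at B3LYP-D3(BJ)/def2-SVP in the gas phase. The first single point gives a reaction energy of -18.1 kcal/mol in electronic energy between the separate, relaxed molecules of the two sides at B3LYP/def2-SVP//B3LYP-D3(BJ)/def2-SVP in the gas phase. The second gives a reaction energy of -17.0 kcal/mol in electronic energy between the separate, relaxed molecules of the two sides at B3LYP-D3(BJ)/def2-TZVP//B3LYP-D3(BJ)/def2-SVP in the gas phase. Next comes a reaction energy of -30.0 kcal/mol in electronic energy between the separate, relaxed molecules of the two sides at ωB97X-D/def2-SVP//B3LYP-D3(BJ)/def2-SVP in the gas phase. The fourth single point closes the series with a reaction energy of -24.0 kcal/mol in electronic energy between the separate, relaxed molecules of the two sides at ωB97X-D/def2-TZVP//B3LYP-D3(BJ)/def2-SVP in the gas phase.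

Back at the saddle point, how far does each single-point barrier stand from the value at the level of the optimisation? The single points are taken in the same order. For the first, set against B3LYP-D3(BJ)/def2-SVP, B3LYP/def2-SVP//B3LYP-D3(BJ)/def2-SVP raises the barrier, counted from the separated molecules, by 6.5 kcal/mol, both in electronic energy in the gas phase. For the second, set against B3LYP-D3(BJ)/def2-SVP, B3LYP-D3(BJ)/def2-TZVP//B3LYP-D3(BJ)/def2-SVP raises the barrier, counted from the separated molecules, by 2.8 kcal/mol, both in electronic energy in the gas phase. With the third, set against B3LYP-D3(BJ)/def2-SVP, ωB97X-D/def2-SVP//B3LYP-D3(BJ)/def2-SVP raises the barrier, counted from the separated molecules, by 2.6 kcal/mol, both in electronic energy in the gas phase. With the fourth, set against B3LYP-D3(BJ)/def2-SVP, ωB97X-D/def2-TZVP//B3LYP-D3(BJ)/def2-SVP raises the barrier, counted from the separated molecules, by 5.4 kcal/mol, both in electronic energy in the gas phase.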